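The step as drawn is `[H]/N=[CH:1]\[N:9](C)[C:6](O)=[O:5]>>[H]/N=[CH:1]\[O:5]/[C:6](O)=[N:9]/C`. C1-O5 forms. N9-C1 breaks. The steps of one class all share one pattern of changing bonds between the same elements; in this step a carbon-oxygen bond forms, a carbon-nitrogen bond breaks, a carbon-nitrogen single bond becomes a double bond and a carbon-oxygen double bond becomes a single bond; the members are steps that start from one molecule, taken from two public data sets and computed anew. Membership goes by the changing bonds and by which of them share an atom, not by what else the molecule bears; the largest member has 10 non-hydrogen atoms. The reactant is one open-chain molecule with N9 at its centre. N9 bears three carbons: C1, C6 and a methyl group. C1 is the carbon of an imine unit: it carries one hydrogen and a double bond to a nitrogen that has a hydrogen of its own. C6 is the carbon of a carbamic acid: it carries a hydroxyl group, the double bond to O5 and the single bond to N9. O5 is bonded to C6 alone. The step takes C1 across from N9 to O5 within the one molecule, and at the saddle point C1, O5, C6 and N9 form a ring of four atoms. N9-C6 rises to a double bond, and C6-O5 drops to a single bond. In the product, O5 is the new link between C1 and C6. C1 now bears O5 in place of N9, C6 bears the hydroxyl group, O5 and the double bond to N9, and N9 bears the methyl group and C6. Geometries from B3LYP-D3(BJ)/def2-SVP; on them electronic energies in the gas phase, barriers from the minimum at the reactant end of the path. At B3LYP-D3(BJ)/def2-SVP this step's barrier is 56.4 kcal/mol, at ωB97M-V/def2-TZVP 55.8 kcal/mol: a move by -0.6 kcal/mol. For that change the class's median is -1.3 kcal/mol over 122 steps computed alike; eight of ten lie between -2.6 kcal/mol and +2.0 kcal/mol; this step lies inside that span. The class's median move, -1.3 kcal/mol, is smaller than the allowance, so it is the allowance that counts; for a next step of this class computed alike, add the class's median to its barrier at B3LYP-D3(BJ)/def2-SVP and allow 3.3 kcal/mol either way for the barrier at ωB97M-V/def2-TZVP: of the steps counted, eight of ten or more bear that out. This step's own barriers, 56.4 kcal/mol at B3LYP-D3(BJ)/def2-SVP and 55.8 kcal/mol at ωB97M-V/def2-TZVP, differ by 0.6 kcal/mol; with the median added the sum reads 55.1 kcal/mol and misses by 0.7 kcal/mol: within the allowance; here the barrier at B3LYP-D3(BJ)/def2-SVP taken as it is lies nearer than the sum. The 122 steps counted include this step.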